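The forecaster reasoned from `[H]/N=[CH:9]\C.C=[CH:4][O:3]C>>C[OH:3].[H]/N=[C:9](\C)[CH:4]=C` that no acid, base or metal was there to assist. What can be read off the drawing before anything is computed? Partner A is `[H]/N=[CH:9]\C`, which bears H9 and C9, and partner B is `C=[CH:4][O:3]C`, which bears O3 and C4. In partner A, C9 carries H9 and a methyl group and is double-bonded to the nitrogen. In partner B, C4 carries O3 and is double-bonded to a methylene end, and O3 carries a methyl group. Two bonds must form, C4-C9 and O3-H9, and two must break, C9-H9 and C4-O3. The vinyl group ends up on C9, and O3 leaves with H9 and its methyl group. The reacting atoms C9, H9, O3 and C4 form a ring of four atoms.

The forecaster thought that both bonds under attack were strong and that nothing was charged enough to ease their breaking. It reasoned that poor overlap in the ring should set the barrier. The forecaster expected so much bond reorganisation at once that the transition state should be central. C4-O3 should be stretched and O3-H9 should still be long, with H9 roughly midway between C9 and O3.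

A sceptic wants these claims taken one at a time, and distances are the plainest thing to ask for. How much has the bond between C4 and O3 stretched? Partner B starts with a C4-O3 distance of 1.35 Å at the reactant end of the path, and the transition state has a C4-O3 distance of 1.56 Å at the transition state. The forecast of 1.95 Å for C4-O3 was 0.39 Å too long.

What about the new bond to H9? The path ends with an O3-H9 distance of 0.99 Å at the product end of the path, and the optimised transition state has an O3-H9 distance of 1.06 Å at the transition state. The forecast of 1.35 Å for O3-H9 was 0.29 Å too long.

Two bonds remain to be checked, the one that H9 leaves and the one that joins the carbons. The calculation pairs a C9-H9 distance of 1.10 Å at the reactant end of the path with a C9-H9 distance of 1.65 Å at the transition state. H9 thus lies further towards O3 than the roughly midway position that the forecaster expected. For the carbon-carbon contact the transition state has a C4-C9 distance of 2.09 Å, and the path ends at a C4-C9 distance of 1.48 Å at the product end of the path.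

Distances in ångström belong to four different kinds of bond. What scale can set a bond that forms beside one that breaks? By bond order is meant the Wiberg bond order in the IAO basis, by charge the IAO charge, at B3LYP-D3(BJ)/def2-SVP. On that scale, the bond order of C9-H9 at the transition state, 0.21, is smaller than that of C4-O3, 0.72, and the bond order of C4-C9 at the transition state, 0.40, is smaller than that of O3-H9, 0.58. Each figure needs its own starting point before it means anything, so the next thing to ask for is the share of each change. C9-H9 stands at 77% of its change in bond order at the transition state, and O3-H9 stands at 77% of its change in bond order. For the two bonds at C4, C4-C9 stands at 38% of its change in bond order, and C4-O3 stands at 35% of its change in bond order. The four forming and breaking bonds have made 57% of their change in bond order on average. The blind forecast that the transition state would be central holds: this is a central transition state. Along the path C9-H9 changes before C4-O3, and along the path the bonds change in one stage.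

What does the moving hydrogen carry with it? The calculation sets a charge of 0.13 e on H9 at the reactant end of the path beside a charge of 0.34 e on H9 at the transition state. The carbon it leaves shows a charge of 0.07 e on C9 at the reactant end of the path beside a charge of -0.06 e on C9 at the transition state.

One question is still open, and it is the one that decides whether the step can run at all: what does the climb cost? What follows is electronic energy at ωB97M-V/def2-TZVP on geometries from B3LYP-D3(BJ)/def2-SVP in the gas phase wherever nothing else is named, with each barrier counted from the complex of the two partners. A first check is how the cost divides between the two molecules. The electronic distortion energy of partner A at B3LYP-D3(BJ)/def2-SVP in the gas phase, 62.3 kcal/mol, is larger than that of partner B, 27.7 kcal/mol. The separated molecules give the reference for that split, and the 62.3 kcal/mol of electronic energy to distort partner A, the 27.7 kcal/mol of electronic energy to distort partner B and the electronic interaction energy of -4.5 kcal/mol between them add up to the barrier of 85.5 kcal/mol in electronic energy above the separated molecules at B3LYP-D3(BJ)/def2-SVP in the gas phase. The reference can also be the complex, which gives a barrier of 91.2 kcal/mol in electronic energy above the complex of the two partners at B3LYP-D3(BJ)/def2-SVP in the gas phase. The depth of the complex is no sharp number here: in a double-zeta basis close partners borrow each other's basis functions, and that lowers both the complex and the transition state by a few kcal/mol against the separated molecules. What does the step deliver once it is over? The calculation has a reaction energy in electronic energy between the minima at the two ends of the path at ωB97M-V/def2-TZVP//B3LYP-D3(BJ)/def2-SVP in the gas phase that comes to -10.5 kcal/mol. Last comes the height itself, and a sceptic asks to see it from more than one method. The first answer is a barrier of 93.6 kcal/mol in electronic energy above the complex of the two partners at M06-2X/def2-TZVP//B3LYP-D3(BJ)/def2-SVP in the gas phase. The second is a barrier of 93.6 kcal/mol in electronic energy above the complex of the two partners at ωB97M-V/def2-TZVP//B3LYP-D3(BJ)/def2-SVP in the gas phase. The blind forecast of 62.0 kcal/mol for the barrier in electronic energy above the complex of the two partners at ωB97M-V/def2-TZVP//B3LYP-D3(BJ)/def2-SVP in the gas phase was 31.6 kcal/mol too low.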